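`CC[C:8](C(=O)OC)=[N+:4]=[N-:9].c1cc([C:6]#[CH:3])ccn1>>CC[C@@:8]1(C(=O)OC)[N:4]=[N:9][C:6](c2ccncc2)=[CH:3]1`

`COC(=O)[C:8](S(C)(=O)=O)=[N+:4]=[N-:9].c1cc([C:6]#[CH:3])ccn1>>COC(=O)[C@@:8]1(S(C)(=O)=O)[N:4]=[N:9][C:6](c2ccncc2)=[CH:3]1`

Read from left to right, both reactions drawn here are of one class: each is a 1,3-dipolar cycloaddition of a diazo compound to an alkyne.

In both reactions the alkyne partner is the same molecule, an ethynylpyridine: a pyridine ring carrying a terminal alkyne on the carbon opposite its ring nitrogen, with C6 attached to the ring and C3 carrying the terminal hydrogen. The diazo partners share a core as well: C8 carries a methyl ester and is double-bonded to N4, and N4 is double-bonded to N9, with a positive charge on N4 and a negative charge on N9.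

Two bonds form in each reaction: C8-C3 and N9-C6. As drawn, no bond breaks outright, and both nitrogens stay in the product. C8-N4 drops to a single bond, and C3-C6 goes from a triple to a double bond.

The one group that changes sits on C8. In the ethyl member C8 carries an ethyl group, attached through its methylene carbon; in the methylsulfonyl member it carries a methylsulfonyl group, attached through sulfur. The changed group is therefore bonded directly to an atom that takes on a new bond, C8-C3.

Each product is a five-membered ring with two adjacent nitrogens. Round the ring the atoms run C8, N4, N9, C6, C3, with a nitrogen-nitrogen double bond and a carbon-carbon double bond. C8 is a ring carbon with four single bonds, holding the ester and the changed group; C6 carries the pyridine ring and C3 keeps its hydrogen.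

Both members' barriers are counted from the separated molecules; every barrier below is an electronic energy in the gas phase; at 1.0 kcal/mol or less a gap counts as too close to call; the energies at both levels rest on the geometries optimised at B3LYP-D3(BJ)/def2-SVP.

For the ethyl member the barrier at B3LYP-D3(BJ)/def2-SVP is 12.3 kcal/mol, for the methylsulfonyl member it is 15.1 kcal/mol; the ethyl member's is the lower by 2.8 kcal/mol.

At B3LYP-D3(BJ)/def2-TZVP the calculation gives 15.1 kcal/mol for the ethyl member and 19.6 kcal/mol for the methylsulfonyl member: the two lie 4.5 kcal/mol apart, and the ethyl member has the lower barrier.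

The change from B3LYP-D3(BJ)/def2-SVP to B3LYP-D3(BJ)/def2-TZVP moves the ethyl member's barrier by +2.8 kcal/mol and the methylsulfonyl member's by +4.5 kcal/mol; the methylsulfonyl member's barrier less the ethyl member's makes a gap of +2.8 kcal/mol before the change and of +4.5 kcal/mol after, a move of 1.7 kcal/mol.

For the 327 pairs counted in this class, which 313 reactions make up, the sizes of the moves have these medians: 2.4 kcal/mol for a barrier, 0.4 kcal/mol for a gap; for eight of ten gaps the move is 1.0 kcal/mol or less; counted over the 226 pairs whose gap is called at B3LYP-D3(BJ)/def2-SVP: the same order at B3LYP-D3(BJ)/def2-TZVP in 201, the other order in 1, too close to call in 24; this pair is one of those counted.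

For a further pair of this class, take the gap at B3LYP-D3(BJ)/def2-SVP as the estimate of the gap at B3LYP-D3(BJ)/def2-TZVP, usually to within 1.0 kcal/mol; a barrier by itself moves by 2.4 kcal/mol in the median, at least twice as far as a gap (0.4 kcal/mol); how true either level is lies outside these numbers.

This pair's gap moves by 1.7 kcal/mol, beyond the 1.0 kcal/mol that eight of ten keep; the ethyl member has the lower barrier at B3LYP-D3(BJ)/def2-SVP and at B3LYP-D3(BJ)/def2-TZVP alike: the order holds.

How often such an estimate holds was counted on some computed cases of the class; for further cases it may hold less often.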